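`FC(F)[C:9]1=[CH:4][C:5](=[O:1])[C:6](=[O:7])[O:2]1`

On the board we have two five-membered rings, and C9 carries a difluoromethyl group in `[O:1]=[C:5]1[CH:4]=[C:9](C(F)F)[O:2][C:6]1=[O:7]` and an isopropyl group in `CC(C)[C:9]1=[CH:4][C:5](=[O:1])[C:6](=[O:7])[O:2]1`. Next to C9 stand O2 and C4. C4 is bonded to C5, which carries O1, and C5 is bonded to C6, which carries O7 and is bonded back to O2. Two bonds must break, O2-C6 and C6-C5, and C6 leaves with O7 as carbon monoxide. What stays behind is an open chain, `[O:1]=[C:5]=[CH:4][C:9](=[O:2])C(F)F` or `CC(C)[C:9](=[O:2])[CH:4]=[C:5]=[O:1]`. Along that chain O2-C9 rises to a double bond, C5-C4 rises to a double bond and C4-C9 drops to a single bond, while in the carbon monoxide C6-O7 rises to a triple bond. The group we change stands beside a breaking bond: C9 keeps its three neighbours, and O2, bonded to it, is the atom that parts from C6.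

From the structures one would expect O2 to push its lone pair into the ring, and an isopropyl group on C9 should support that and keep O2-C6 well held. The forecaster reasoned that a difluoromethyl group would pull electron density from C9 and weaken that conjugation. It reasoned that O2-C6 would then be more polarized and easier to cleave. The withdrawal at C9 should also help the electron shift toward the departing C6 fragment. The forecaster concluded that the difluoromethyl member would have the lower barrier, and it guessed a figure for the gap.

What follows is electronic energy at ωB97M-V/def2-TZVP on geometries from B3LYP-D3(BJ)/def2-SVP in the gas phase wherever nothing else is named, with each barrier counted from the reactant at its lowest located minimum. On the direction of the effect, the blind forecast that the difluoromethyl member would have the lower barrier holds: the barrier in electronic energy above the reactant at its lowest located minimum at ωB97M-V/def2-TZVP//B3LYP-D3(BJ)/def2-SVP in the gas phase for the isopropyl member, 28.9 kcal/mol, is higher than that for the difluoromethyl member, 24.6 kcal/mol. The blind forecast of 2.0 kcal/mol for the gap by which the difluoromethyl member would lie below the other, both barriers taken in electronic energy above the reactant at its lowest located minimum at ωB97M-V/def2-TZVP//B3LYP-D3(BJ)/def2-SVP in the gas phase, came out 2.3 kcal/mol too small. In one line for the board, the barrier in electronic energy above the reactant at its lowest located minimum at ωB97M-V/def2-TZVP//B3LYP-D3(BJ)/def2-SVP in the gas phase of the isopropyl member lies 4.3 kcal/mol above that of the difluoromethyl member.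

Now we look at the saddle point of each member, bond by bond. By bond order is meant the Wiberg bond order in the IAO basis, by charge the IAO charge, at B3LYP-D3(BJ)/def2-SVP. O2 is bonded to C9, and we ask about O2-C6 and then about C6-C5, the other ring bond of the leaving carbon. At the transition state of the difluoromethyl member, C6-C5 is less advanced than O2-C6, and O2-C6 is further along than C6-C5 at the transition state of the isopropyl member. Setting the two columns beside each other, the two members are about the same in the share of its change in bond order that O2-C6 has made, the share of its change in bond order that C6-C5 has made, the charge on O2 and the charge on C5, all at the transition state. We stay with the atom that leaves the ring. For that carbon, the charge on C6 at the transition state of the isopropyl member, 0.27 e, is more negative than that at the transition state of the difluoromethyl member, 0.30 e. Where along the path does the saddle point sit? The transition state is late in both members. At the end of the step stand the open chain and carbon monoxide, and the reaction energy in electronic energy between the separate, relaxed molecules of the two sides at ωB97M-V/def2-TZVP//B3LYP-D3(BJ)/def2-SVP in the gas phase for the difluoromethyl member, 9.9 kcal/mol, is lower than that for the isopropyl member, 15.0 kcal/mol. We close the board with this pair of barriers again, and the barrier in electronic energy above the reactant at its lowest located minimum at B3LYP-D3(BJ)/def2-SVP in the gas phase for the isopropyl member, 28.4 kcal/mol, is higher than that for the difluoromethyl member, 23.9 kcal/mol.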